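Read the two reactants as drawn. The methyl member is `C=[CH:5][CH2:1][C:3](=[O:2])[N:6](C)C`, an amide whose nitrogen N6 carries two methyl groups. The hydrogen member is `C=[CH:5][CH2:1][C:3](=[O:2])[NH:6]C`, where one of those methyl groups is replaced by a hydrogen. Everything else is alike: a vinyl group whose inner carbon is C5, the methylene carbon C1 beside it, then the carbonyl carbon C3 with its oxygen O2, then N6. The group that varies sits directly on N6, an atom that gives up one bond and takes on another.

The products say what has to change. In the methyl member the reaction is `C=[CH:5][CH2:1][C:3](=[O:2])[N:6](C)C>>[O:2]=[C:3]=[CH2:1].C=[CH:5][N:6](C)C`. The amide bond N6-C3 breaks, the bond C1-C5 breaks, and a new bond N6-C5 forms. What comes apart is ketene, `[CH2:1]=[C:3]=[O:2]`, and an enamine, `C=[CH:5][N:6](C)C` for the methyl member and `C=[CH:5][NH:6]C` for the hydrogen member. In the drawn product C1-C3 rises to a double bond. The reacting atoms N6, C3, C1 and C5 form a ring of four atoms at the transition state.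

What would a chemist say from the drawings alone? The forecaster reasoned that the costly part should be the attack of N6 on C5, which would ask for a nucleophilic nitrogen. It thought that a second methyl group would push electron density onto N6 and would raise its lone pair in energy. The forecaster argued that the same donation should help the enamine-like bonding at the transition state. It expected the extra size of the dimethylamino group to count against this, but it judged that the electronic gain would outweigh that cost. The forecaster concluded that the methyl member would have the lower barrier, with a small gap expected between the two.

A word on conventions: the level is B3LYP-D3/TZVP in the gas phase and the energies are given in electronic energy, unless something else is named; a barrier is counted from the reactant as the data set optimised it on its own. The energies are the RGD1 data set's own, at B3LYP-D3/TZVP; the set assigned each saddle point to its reaction with a trained classifier and reports no path followed from any of them at a DFT level; bond orders and charges are ours, at B3LYP-D3(BJ)/def2-SVP on the data set's geometries. On which member it is, the blind forecast that the methyl member would have the lower barrier holds: the barrier in electronic energy at B3LYP-D3/TZVP in the gas phase (above the reactant as the data set optimised it on its own) for the methyl member, 85.4 kcal/mol, is lower than that for the hydrogen member, 90.3 kcal/mol. As to the size of the difference, the blind forecast of 2.0 kcal/mol for the gap by which the methyl member would lie below the other, both barriers taken in electronic energy at B3LYP-D3/TZVP in the gas phase (above the reactant as the data set optimised it on its own), came out 2.9 kcal/mol too small. Set side by side, the barrier in electronic energy at B3LYP-D3/TZVP in the gas phase (above the reactant as the data set optimised it on its own) of the methyl member lies 4.9 kcal/mol below that of the hydrogen member.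

Now the two saddle points. For what follows, by bond order is meant the Wiberg bond order in the IAO basis, at B3LYP-D3(BJ)/def2-SVP on the data set's geometries. On where the saddle point lies between the two sides, the transition state is central in both members. Going through N6-C5, C1-C5 and N6-C3 in turn, the two members are about the same in the mean share of their change in bond order that the three forming and breaking bonds have made, the share of its change in bond order that N6-C5 has made, the share of its change in bond order that C1-C5 has made, the share of its change in bond order that N6-C3 has made and the synchronicity, all at the transition state. That leaves the product side, and there the reaction energy in electronic energy at B3LYP-D3/TZVP in the gas phase (between the molecules of the two sides, each as the data set optimised it on its own) for the methyl member, 35.0 kcal/mol, is lower than that for the hydrogen member, 37.7 kcal/mol.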